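Bonds to make and break, by atom label, in `O=[C:1]([CH:6]=[N+:8]=[N-:4])[CH2:2]Cc1ccncc1>>[N:4]#[N:8].O=[C:1]=[CH:6][CH2:2]Cc1ccncc1`: C2-C6 is the one to make, C2-C1 and C6-N8 are the two to break.

As drawn, from left to right, this step is a Wolff rearrangement.

Left side, one molecule: a diazo ketone. C1 is its carbonyl carbon. C6 is the diazo carbon, carrying one hydrogen, and it is attached to C1 on one side and to N8 on the other. N8 has the formal positive charge, N4 has the formal negative one, and N8-N4 is drawn as a double bond. C2 is a methylene carbon on C1, the start of a two-carbon chain that ends at a pyridine ring, attached para to the ring nitrogen.

Right side, two molecules. One is dinitrogen, made of N4 and N8 alone, with a triple bond between them and neither atom charged. The other is a ketene with C1 as its central carbon, and C1-C6 rises to a double bond. The new C2-C6 bond puts the carbon chain with its pyridine ring on C6, and C1 is left with no carbon substituent beyond C6.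

In this class one molecule becomes two; energies, geometries and harmonic frequencies alike come from B3LYP-D3(BJ)/def2-SVP, gas phase; a reaction energy here is the product side's energy less the reactant side's, taken between the separate, relaxed molecules of the two sides. This step's reaction energy: -20.6 kcal/mol in electronic energy, -23.5 kcal/mol with zero-point energy; the correction is -2.9 kcal/mol. Zero-point energy is what vibrations hold even at absolute zero; where one molecule splits, some of its vibrations turn into translation and rotation of the two parts, which takes from the product side's zero-point energy. Leaving the class aside and counting all 8,144 computed steps in which one molecule becomes two, none larger than 24 non-hydrogen atoms, around a median of -3.8 kcal/mol, four in five of the corrections lie from -5.0 kcal/mol to -2.4 kcal/mol; so a step of no known class is estimated by its electronic reaction energy less 3.8 kcal/mol, with 1.4 kcal/mol as the margin. Within the class, over 110 counted steps, the correction has its median at -2.9 kcal/mol; -3.0 kcal/mol to -2.7 kcal/mol holds four of five; this step's own correction lies inside that range. To estimate the reaction energy with zero-point energy of a further step of this class, take 2.9 kcal/mol off its electronic reaction energy and allow 0.2 kcal/mol, that range's farthest reach from its median; it is the correction's spread that the margin measures: how accurate the reaction energy is at this level is another matter. For this step the coarser estimate is -24.4 kcal/mol, the computed value -23.5 kcal/mol: 0.9 kcal/mol away, inside the coarser rule's margin of 1.4 kcal/mol. With the class's median, -20.6 kcal/mol less 2.9 kcal/mol, the estimate for this step, -23.5 kcal/mol, meets the computed value to the tenth; of the two the class's rule lands nearer. B3LYP-D3(BJ)/def2-SVP puts this step's electronic reaction energy too high: on the same geometries ωB97M-V/def2-TZVP gives -31.8 kcal/mol.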